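In `[CH:8]#[N+:6][CH2-:2].COC[N:1]=[C:7](C)C>>COC[N:1]1[CH2:2][N:6]=[CH:8][C:7]1(C)C` two bonds have to be made, C8-C7 and C2-N1, and the drawing shows no bond broken outright. The step drawn here, read from left to right, is a 1,3-dipolar cycloaddition of a nitrile ylide to an imine. The nitrile ylide is a chain of three heavy atoms. At one end stands C8, which carries one hydrogen and a triple bond to N6; the central N6 bears the formal positive charge, and C2 at the other end is a methylene carbon with the formal negative charge. The imine has its double bond between N1 and C7, with a methoxymethyl group on N1 and two methyl groups on C7, so C7 has no hydrogen. In the product, the new bond C8-C7 joins a carbon with one hydrogen to this carbon with its two methyl groups, and the new bond C2-N1 joins the methylene carbon to the nitrogen with the methoxymethyl group. C7-N1 drops to a single bond. The two molecules have become one neutral molecule with a five-membered ring of N1, C2, N6, C8 and C7. What was the triple bond of the ylide is the one double bond of that ring, and neither formal charge remains.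

Both reaction energies are taken between the separate, relaxed molecules of the two sides, the reactant side's energy being taken off the product side's; the class is one in which two molecules become one; a single level serves throughout, B3LYP-D3(BJ)/def2-SVP in the gas phase, for geometries and harmonic frequencies too; 298.15 K, every species an ideal gas at 1 atm. For this step the calculation gives a reaction energy of -62.0 kcal/mol in electronic energy and of -42.4 kcal/mol in free energy: its correction is +19.6 kcal/mol. Two molecules end as one, so free motion has turned into vibration: the entropy term alone comes to +14.9 kcal/mol; zero-point energy and thermal enthalpy make up the other +4.7 kcal/mol of the correction. Over all 22,021 computed steps in which two molecules become one, whatever their class, none larger than 28 non-hydrogen atoms, the correction has a median of +18.1 kcal/mol, and four in five lie between +16.1 kcal/mol and +19.7 kcal/mol; where no class is known, add 18.1 kcal/mol to the electronic reaction energy and keep a margin of 2.0 kcal/mol. That count is mostly of cycloadditions, though, and a whole class of any kind can lie outside its margin, often at about 15 kcal/mol. Among 45 counted steps of this class the median correction is +19.3 kcal/mol; +18.7 kcal/mol to +20.1 kcal/mol holds four in five; the step told here stands inside that range. The class's rule gives a further step's reaction energy in free energy as its electronic reaction energy plus 19.3 kcal/mol, give or take 0.8 kcal/mol, as far as that range reaches from the median; the margins told here describe the correction's spread, not the reaction energy's accuracy. On this step, by the count of molecules alone, -62.0 kcal/mol plus 18.1 kcal/mol gives -43.9 kcal/mol, 1.5 kcal/mol from the computed -42.4 kcal/mol: inside the count's margin of 2.0 kcal/mol. The class's rule yields -62.0 kcal/mol plus 19.3 kcal/mol, that is -42.7 kcal/mol, and leaves 0.3 kcal/mol to the computed -42.4 kcal/mol: inside the class's margin of 0.8 kcal/mol; of the two the class's rule lands nearer.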